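`[CH2:3]=[S+:2][O-:6].FC(F)(F)[C:9]1=[CH:1]CCC1`

On the alkene side, the trifluoromethyl group stands on C9 and a hydrogen on C1, and both carbons belong to a five-membered carbocycle; on the other side, C3 is a methylene end double-bonded to S2, and S2 carries O6. Drawn with its labels, the step is `[CH2:3]=[S+:2][O-:6].FC(F)(F)[C:9]1=[CH:1]CCC1>>FC(F)(F)[C@:9]12CCC[C@H:1]1[CH2:3][S:2][O:6]2`. The step drawn here, read from left to right, is a 1,3-dipolar cycloaddition of a sulfine (a thiocarbonyl oxide) to an alkene. The group on the reacting carbon of the ring sits under the dipole's middle atom, and the ring that holds the reacting double bond points away from that atom.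

The sulfine `[CH2:3]=[S+:2][O-:6]` has a formal plus charge on S2 and a formal minus charge on O6. The alkene partner is `FC(F)(F)[C:9]1=[CH:1]CCC1`, a cyclopentene with the trifluoromethyl group on one of its double-bonded carbons. The product `FC(F)(F)[C@:9]12CCC[C@H:1]1[CH2:3][S:2][O:6]2` is a neutral bicycle with no formal charges. Two bonds form: C3-C1 joins the methylene end of the sulfine to the ring carbon that bears the hydrogen, and O6-C9 joins the oxygen to the ring carbon that bears the trifluoromethyl group. No atom leaves its partner in this step. C3-S2 drops to a single bond, and C1-C9 drops to a single bond. The new ring runs C9, C1, C3, S2, O6 and shares C1-C9 with the carbocycle. In the product, C9 is bonded to O6, the trifluoromethyl group, C1 and a ring methylene, and both C9 and C1 are drawn with a defined configuration.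

By reaction energy is meant the difference between the separate, relaxed molecules of the two sides; the two levels differ in how the energy is computed, not in the structures: the geometries are those of B3LYP-D3(BJ)/def2-SVP; the comparison is of electronic energies in the gas phase. This step's reaction energy reads -47.9 kcal/mol at B3LYP-D3(BJ)/def2-SVP and -39.0 kcal/mol at ωB97M-V/def2-TZVP, a shift of +8.9 kcal/mol. In this class, with 512 steps counted, the same change of level shifts the reaction energy by +8.1 kcal/mol in the median, by +6.5 kcal/mol to +9.6 kcal/mol in eight of ten; this step, not one of those counted, lies inside that span. On a further step of the class, the class's rule gives that step's reaction energy at ωB97M-V/def2-TZVP as the one at B3LYP-D3(BJ)/def2-SVP plus 8.1 kcal/mol; 1.6 kcal/mol is the margin, as far as that span reaches from the median; what the margin covers is the shift's spread among the counted steps, not the error of either level. This step by the rule: -47.9 kcal/mol plus 8.1 kcal/mol comes to -39.8 kcal/mol, against -39.0 kcal/mol at ωB97M-V/def2-TZVP; the difference, 0.8 kcal/mol, is inside the margin.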